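`COC(OC)C(C)(C)[c:7]1[n:4][s:8][c:3](=O)[o:5]1`

A: The reactant is a five-membered ring with one carbonyl group. C7 carries a saturated carbon with two methyl groups and an acetal carbon bearing two methoxy groups. C7 is bonded to N4 and O5, S8 is bonded to N4, and C3 bears the carbonyl oxygen and is bonded to S8 and O5.

B: What does the step do to that ring?

A: Written with labels, the step is `COC(OC)C(C)(C)[c:7]1[n:4][s:8][c:3](=O)[o:5]1>>COC(OC)C(C)(C)[C:7]#[N+:4][S-:8].O=[C:3]=[O:5]`. The step drawn here, read from left to right, is a loss of carbon dioxide from a 1,3,4-oxathiazol-2-one to a nitrile sulfide.

B: Which bonds go?

A: Two bonds break, C7-O5 and S8-C3. C3 leaves with O5 and the carbonyl oxygen as carbon dioxide, and C7, N4 and S8 remain as the nitrile sulfide.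

B: What would someone expect from the structures alone?

A: The forecaster thought the saturated carbon on C7 would not alter the intrinsic electronics much. It reasoned that carbon dioxide would supply the driving force. The forecaster argued that the two lost sigma bonds, the lost ring and the costly dipole would balance that gain. The forecaster concluded that the step would be mildly uphill in electronic energy, and it judged that the barrier would be the ring's intrinsic one.

B: How high is the climb, and from which zero?

A: What follows is electronic energy at ωB97M-V/def2-TZVP on geometries from B3LYP-D3(BJ)/def2-SVP in the gas phase wherever nothing else is named, with each barrier counted from the reactant at its lowest located minimum. For this saddle point the calculation gives a 36.6 kcal/mol barrier in electronic energy above the reactant at its lowest located minimum at ωB97M-V/def2-TZVP//B3LYP-D3(BJ)/def2-SVP in the gas phase. The blind forecast of 32.0 kcal/mol for the barrier in electronic energy above the reactant at its lowest located minimum at ωB97M-V/def2-TZVP//B3LYP-D3(BJ)/def2-SVP in the gas phase was 4.6 kcal/mol too low.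

B: Is there a second starting point?

A: Yes, the end of the path itself, and from there the computed climb is a 36.2 kcal/mol barrier in electronic energy above the minimum at the reactant end of the path at ωB97M-V/def2-TZVP//B3LYP-D3(BJ)/def2-SVP in the gas phase.

B: What happens on the same geometries at other levels?

A: On the geometries optimised at B3LYP-D3(BJ)/def2-SVP, the saddle point's and those of the minima on both sides, the barrier in electronic energy above the reactant at its lowest located minimum in the gas phase comes to 30.0 kcal/mol at B3LYP-D3(BJ)/def2-SVP, 30.3 kcal/mol at B3LYP-D3(BJ)/6-31G(d), 33.6 kcal/mol at ωB97X-D/6-311+G(d,p), 36.0 kcal/mol at ωB97X-D/def2-SVP and 36.6 kcal/mol at ωB97M-V/def2-TZVP.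

B: And set against the geometry's own level?

A: There are three comparisons. First, going from B3LYP-D3(BJ)/def2-SVP to B3LYP-D3(BJ)/6-31G(d)//B3LYP-D3(BJ)/def2-SVP, in electronic energy in the gas phase, moves the barrier, counted from the reactant at its lowest located minimum, by 0.3 kcal/mol, which counts as about the same. Next, going from B3LYP-D3(BJ)/def2-SVP to ωB97X-D/6-311+G(d,p)//B3LYP-D3(BJ)/def2-SVP, in electronic energy in the gas phase, raises the barrier, counted from the reactant at its lowest located minimum, by 3.6 kcal/mol. Last, going from B3LYP-D3(BJ)/def2-SVP to ωB97X-D/def2-SVP//B3LYP-D3(BJ)/def2-SVP, in electronic energy in the gas phase, raises the barrier, counted from the reactant at its lowest located minimum, by 6.0 kcal/mol.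

B: Where does the step lead?

A: The path shows a 15.6 kcal/mol reaction energy in electronic energy between the minima at the two ends of the path at ωB97M-V/def2-TZVP//B3LYP-D3(BJ)/def2-SVP in the gas phase. The same path carries an 8.0 kcal/mol reaction energy in electronic energy between the minima at the two ends of the path at B3LYP-D3(BJ)/def2-SVP in the gas phase. The products apart give a 21.3 kcal/mol reaction energy in electronic energy between the separate, relaxed molecules of the two sides at ωB97M-V/def2-TZVP//B3LYP-D3(BJ)/def2-SVP in the gas phase. The blind forecast of 6.0 kcal/mol for the reaction energy in electronic energy between the separate, relaxed molecules of the two sides at ωB97M-V/def2-TZVP//B3LYP-D3(BJ)/def2-SVP in the gas phase was 15.3 kcal/mol too low.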